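The forecaster could see the structures of the step, the bonds that change, the level, the medium and what was asked, and it could see no number of the calculation. The reaction as drawn is `CO[C:2]1=[C:4](OC)[C@H:6]2CC[C@@H:7]1[C:3]2=[O:5]>>CO[C:2]1=[CH:7]CC[CH:6]=[C:4]1OC.[C-:3]#[O+:5]`. The step drawn here, read from left to right, is a cheletropic loss of carbon monoxide from a cyclic ketone to a diene.

The structures can be read atom by atom. In the reactant, C2 and C4 are joined by a double bond, and each of them bears a methoxy group. C4 is bonded to C6, and C2 is bonded to C7. C6 and C7 are the two bridgeheads, and three bridges link them: the carbonyl carbon C3 with its oxygen O5, the pair C4 and C2, and a chain of two methylene groups. On the right of the arrow stand a diene with one six-membered ring and carbon monoxide. The methoxy groups remain on C2 and C4 there. C6-C3 and C7-C3 are the two bonds that break, and C3 leaves with O5. As drawn, C6-C4 and C2-C7 rise to double bonds, C4-C2 drops to a single bond, and C3-O5 rises to a triple bond.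

The forecaster reasoned that the two methoxy groups should act as strong pi donors and ease the flow of electrons toward the departing C3. It reasoned that a stable conjugated diene and a very stable small molecule should help the step along as well. From these considerations the forecaster guessed a figure for the barrier. The forecaster reasoned that the symmetric reactant should give a transition state close to synchronous. A slight imbalance was still expected, one that would leave C7-C3 the more stretched of the two bonds. Both bonds were expected to be stretched beyond a normal single bond and not yet severed. The forecaster judged this stretching moderate, and it reasoned that the transition state should stand roughly midway between the two ends of the path.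

The geometry comes first. The optimised reactant has C6-C3 measuring 1.54 Å at the reactant end of the path and C7-C3 measuring 1.54 Å. At the saddle point the calculation has C6-C3 measuring 2.05 Å at the transition state. The forecast of 2.05 Å for C6-C3 is exactly the calculated value and counts as a hit. For the bond from C3 to the other bridgehead, the computed structure shows C7-C3 measuring 2.04 Å. The forecast of 2.30 Å for C7-C3 is 0.26 Å longer than the calculated value.

Lengths alone leave open what has happened to the electrons in the ring. The charges are IAO charges and the bond orders are of Wiberg's kind, in the IAO basis, at B3LYP-D3(BJ)/def2-SVP. The two bonds to C3 carry a bond order of 0.43 for C6-C3 at the transition state and a bond order of 0.44 for C7-C3. Inside the ring the same structure shows a bond order of 1.31 for C6-C4, a bond order of 1.31 for C2-C7 and a bond order of 1.27 for C4-C2. The departing carbonyl group has a bond order of 2.15 for C3-O5.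

How far along the path does this structure stand? Along the path C6-C3 and C7-C3 change together, and the path has a single stage. The two breaking bonds have made 53% of their change in bond order on average at the transition state, and C6-C3 and C7-C3 are about equally far along at the transition state. On the place of the saddle point along the path: the blind forecast that the transition state would be central holds: this is a central transition state.

The energies of the step remain. What follows is enthalpy at B3LYP-D3(BJ)/def2-TZVP on geometries from B3LYP-D3(BJ)/def2-SVP in the gas phase wherever nothing else is named, with each barrier counted from the reactant at its lowest located minimum. Between the two sides of the arrow the calculation sets a reaction energy in enthalpy between the separate, relaxed molecules of the two sides at B3LYP-D3(BJ)/def2-TZVP//B3LYP-D3(BJ)/def2-SVP in the gas phase that comes to -2.0 kcal/mol. To leave the reactant, the molecule must cross a 29.3 kcal/mol barrier in enthalpy above the reactant at its lowest located minimum at B3LYP-D3(BJ)/def2-TZVP//B3LYP-D3(BJ)/def2-SVP in the gas phase. The blind forecast of 22.0 kcal/mol for the barrier in enthalpy above the reactant at its lowest located minimum at B3LYP-D3(BJ)/def2-TZVP//B3LYP-D3(BJ)/def2-SVP in the gas phase lies 7.3 kcal/mol under the calculated value.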